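The groups around the reacting atoms in `c1(cc([c:3](c(c1)C(C)(C)C)[O-:9])C(C)(C)C)CCc1cnccc1.c1cc(ccc1[CH2:8][Br:5])F>>CC(c1[c:3](c(C(C)(C)C)cc(c1)CCc1cnccc1)[O:9][CH2:8]c1ccc(cc1)F)(C)C.[Br-:5]`: the substrate's O9 carries the negative charge and sits on ring carbon C3, and both ring neighbours of C3 bear a tert-butyl group. C8 of the fluorobenzyl bromide is a methylene carbon between Br5 and a ring with fluorine in the para position. One bond forms, O9-C8, and one breaks, C8-Br5.

The change drawn is a substitution of halide by an aryloxide.

What should the barrier be? The forecaster reasoned that delocalisation of the charge into the ring would temper the nucleophile. It reasoned that the two tert-butyl groups would hinder the approach of the oxygen. The forecaster argued that an anion and a polar molecule would attract each other strongly, and that the electronic transition state would lie near the energy of the separated partners. It reasoned that joining two species into one would cost free energy, so the free barrier should be positive.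

And the geometry? The forecaster reasoned that a strong new carbon-oxygen bond and a stable bromide ion would favour a somewhat early transition state. It thought that benzylic substitution would tend to be loose. The forecaster expected a stretched carbon-bromine bond and a carbon-oxygen bond well longer than its final length.

The computed saddle point has lengths of 2.01 Å for O9-C8 and 2.53 Å for C8-Br5 at the saddle point. On the forming bond, the forecast of 2.05 Å for O9-C8 was 0.04 Å too long. The guess of 2.35 Å for C8-Br5 lay 0.18 Å too short. For scale, the reactants have C8-Br5 measuring 1.98 Å at the path's reactant end, and the product has an O9-C8 distance of 1.44 Å at the path's product end. The attack geometry at C8 shows an angle O9-C8-Br5 of 169° in the transition state.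

How far has each bond changed? For these notes, the charges and the Wiberg bond orders are from GFN2-xTB. The saddle point carries an O9-C8 bond order of 0.35 in the transition structure and a C8-Br5 bond order of 0.41. The ring-oxygen bond shows a C3-O9 bond order of 1.26.

Which partner gives electrons? The substrate has given up charge at the saddle point, and the fluorobenzyl bromide has taken up charge at the transition state.

Both energies and geometries were computed with OrbMol v2 (a neural network potential).

Now the height: gas-phase free energy (298 K, 1 atm, low modes after Grimme) is meant, measured from the separated molecules, except where stated. The step costs an 18.9 kcal/mol barrier. The blind forecast of 12.0 kcal/mol for the barrier proved 6.9 kcal/mol too low. Across the whole step the computation finds a -0.9 kcal/mol reaction energy, between the isolated, relaxed molecules of both sides. The path was traced from a single initial conformer. The potential was trained to match ωB97M-V in def2-TZVPD.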